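Which bonds change in this step, and what do I allow for on its barrier?

Let us begin with the drawing and the groups that sit at the reacting atoms: `C[N-:7][N+:5]#[C:8]C(F)(F)F.O=C[CH:1]=[CH2:3]>>C[N:7]1[N:5]=[C:8](C(F)(F)F)[C@@H:1](C=O)[CH2:3]1`. As drawn, from left to right, this step is a 1,3-dipolar cycloaddition of a nitrile imine to an alkene.

The molecule on the left, `C[N-:7][N+:5]#[C:8]C(F)(F)F`, is the nitrile imine, and its three reacting atoms form a chain: N7, N5 and C8. A methyl group sits on N7, which carries the negative formal charge. N5, in the middle, carries the positive formal charge and has no substituent of its own. C8 is joined to N5 by a triple bond and bears the trifluoromethyl group.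

The partner, `O=C[CH:1]=[CH2:3]`, is propenal, the alkene of this step. Its carbon-carbon double bond runs between C1 and C3. C1 carries one hydrogen and the formyl group, whose carbonyl carbon stands directly on it. C3 is a methylene end with no other group on it.

Now for the bonds. Two bonds form, C8-C1 and N7-C3, and each joins an end of the chain to an end of the alkene. The drawing thus pairs the carbon with the trifluoromethyl group with the carbon with the formyl group, and the nitrogen with the methyl group with the methylene end. C8-N5, drawn triple, drops to a double bond. C1-C3 drops to a single bond.

What is new in the product, `C[N:7]1[CH2:3][C@H:1](C=O)[C:8](C(F)(F)F)=[N:5]1`, is a ring of five atoms, drawn with no formal charges. C8 now bears C1 as well as its trifluoromethyl group, N7 bears C3 as well as its methyl group, and C1 is a stereocentre.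

Counted from the complex of the two partners: electronic energies, gas phase, geometries from B3LYP-D3(BJ)/def2-SVP throughout. A complex of the two molecules lies 6.4 kcal/mol below them at B3LYP-D3(BJ)/def2-SVP, and the saddle point 1.3 kcal/mol below them: counted from the separated molecules the barrier would be negative, so the barriers here count from the complex. One caution: in a basis of this size each partner borrows the other's basis functions once the two are close, which lowers the complex and the transition state by a few kcal/mol against the separated molecules (basis-set superposition). 5.1 kcal/mol at B3LYP-D3(BJ)/def2-SVP, 6.3 kcal/mol at B3LYP-D3(BJ)/def2-TZVP: this step's barrier moves by +1.2 kcal/mol between the two. Its class, 285 steps computed alike, has a median of +0.7 kcal/mol for that change, with eight of ten from +0.1 kcal/mol to +1.5 kcal/mol: this step lies inside that span. What to allow for on a next step of this class computed alike: 0.8 kcal/mol around the barrier at B3LYP-D3(BJ)/def2-SVP with the class's median added, as in eight of ten or more of these steps. This step's own sum, 5.8 kcal/mol, misses its barrier at B3LYP-D3(BJ)/def2-TZVP by 0.5 kcal/mol: within the allowance; taken as it is, the barrier at B3LYP-D3(BJ)/def2-SVP misses that at B3LYP-D3(BJ)/def2-TZVP by 1.2 kcal/mol; this step is itself among the 285 steps counted.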